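`[N-:2]=[N+:6]=[O:1].CC(=O)[C:4]1=[CH:9]C(=O)C=CC1=O`

On seeing the two structures, the forecaster thought of a dipolar cycloaddition between a three-atom partner and a ring double bond that carries an acetyl group. The forecaster reasoned that the three-atom partner would be a poor and stiff dipole, so that its cycloadditions should face a high barrier. It reasoned that the double bond, flanked by ring carbonyl groups, should be electron poor, and that this should help the addition somewhat. The forecaster argued that the loss of the quinone conjugation and an entropy cost would keep the free-energy barrier high all the same. For the geometry, the forecaster assumed that the acetyl group on C4 would hold back the new bond to that carbon, so that N2-C4 should be the longer of the two forming bonds and O1-C9 the shorter. The forecaster pictured a transition state that would lie midway between reactants and product.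

What the drawn structures themselves show can be stated briefly. In the calculation, partner A is `[N-:2]=[N+:6]=[O:1]`, which bears O1, N2 and N6, and partner B is `CC(=O)[C:4]1=[CH:9]C(=O)C=CC1=O`, which bears C4 and C9. The whole step is `[N-:2]=[N+:6]=[O:1].CC(=O)[C:4]1=[CH:9]C(=O)C=CC1=O>>CC(=O)[C@@:4]12C(=O)C=CC(=O)[C@@H:9]1[O:1][N:6]=[N:2]2`. O1-C9 forms and N2-C4 forms, which closes a five-membered ring fused to the six-membered ring of the quinone. C9-C4, drawn double in partner B, drops to a single bond in the product `CC(=O)[C@:4]12[N:2]=[N:6][O:1][C@H:9]1C(=O)C=CC2=O`, and so does O1-N6, drawn double in partner A. C4 keeps its acetyl group and C9 keeps its hydrogen.

The geometry of the saddle point comes next, where the reacting atoms form a ring of five atoms. The optimised structure has O1-C9 at 1.91 Å at the transition state, against O1-C9 at 1.45 Å at the product end of the path. On this carbon-oxygen distance, the blind forecast of 1.95 Å for O1-C9 at the transition state was 0.04 Å too long, which counts as a hit. The other new bond appears as N2-C4 at 2.02 Å, and the path ends with N2-C4 at 1.49 Å at the product end of the path. The blind forecast of 2.45 Å for N2-C4 at the transition state was 0.43 Å too long.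

Lengths alone do not tell how much bonding has developed, and for that the bond orders are needed; here the charges are IAO charges and the bond orders are of Wiberg's kind, in the IAO basis, at B3LYP-D3(BJ)/def2-SVP. By this count, the bond order of O1-C9 at the transition state, 0.45, and that of N2-C4, 0.44, are about the same. The other three bonds of the ring are found as O1-N6 with a bond order of 1.35 at the transition state, C9-C4 with a bond order of 1.31 and N2-N6 with a bond order of 2.09. Expressed as progress, O1-C9 stands at 49% of its change in bond order, and N2-C4 stands at 46% of its change in bond order. The calculation also returns a synchronicity of 0.97 at the transition state, and along the path the bonds change in one stage. For the two new bonds as a pair, on average the two forming bonds stand at 47% of their change in bond order at the transition state. Concerning the place of the saddle point along the path, the blind forecast that the transition state would be central holds: this is a central transition state.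

The remaining question is the height of the barrier. By convention, energies are given in free energy (low modes after Grimme, 1 atm) at ωB97M-V/def2-TZVP//B3LYP-D3(BJ)/def2-SVP in the gas phase, unless something else is named, and a barrier is counted from the separated molecules. The product side is reached with a reaction energy in free energy (low modes after Grimme, 1 atm) between the separate, relaxed molecules of the two sides at ωB97M-V/def2-TZVP//B3LYP-D3(BJ)/def2-SVP in the gas phase that comes to 11.9 kcal/mol. The choice of functional and basis set can be followed on fixed geometries: keeping the structures of the saddle point and of the minima on both sides as B3LYP-D3(BJ)/def2-SVP gave them, the barrier in free energy (low modes after Grimme, 1 atm) above the separated molecules in the gas phase is 36.7 kcal/mol at B3LYP-D3(BJ)/def2-SVP, 34.9 kcal/mol at B3LYP-D3(BJ)/6-31G(d), 40.8 kcal/mol at ωB97X-D/6-311+G(d,p), 40.2 kcal/mol at ωB97X-D/def2-SVP and 40.0 kcal/mol at ωB97M-V/def2-TZVP. The medium was varied as well, and going from the gas phase to a conductor-like polarizable continuum model of acetonitrile at B3LYP-D3(BJ)/def2-SVP, in electronic energy, raises the barrier, counted from the separated molecules, by 1.1 kcal/mol. The reference value for this case is a 40.0 kcal/mol barrier in free energy (low modes after Grimme, 1 atm) above the separated molecules at ωB97M-V/def2-TZVP//B3LYP-D3(BJ)/def2-SVP in the gas phase. Against that value, the blind forecast of 34.0 kcal/mol for the barrier in free energy (low modes after Grimme, 1 atm) above the separated molecules at ωB97M-V/def2-TZVP//B3LYP-D3(BJ)/def2-SVP in the gas phase was 6.0 kcal/mol too low.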